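`c1ccc(C[C@H:7]2[CH:5]=[CH:3][CH2:8]2)cc1>>c1ccc(C/[CH:7]=[CH:5]/[CH:3]=[CH2:8])cc1`

`CN(C)c1ccc([C@@H:7]2[CH:5]=[CH:3][CH2:8]2)cc1>>CN(C)c1ccc(/[CH:7]=[CH:5]/[CH:3]=[CH2:8])cc1`

One class holds both reactions shown: taken from left to right as drawn, either one is an electrocyclic ring opening of a cyclobutene.

In the benzyl member and the 4-(dimethylamino)phenyl member alike, the left-hand side is a four-membered carbon ring holding one double bond and one substituent, and the right-hand side is an open chain of four carbons holding two double bonds, with the substituent at one end. In the ring, C7 carries the substituent and one hydrogen and is bonded to C5 and C8, C5 and C3 share the double bond, and C8 is a methylene carbon. On the right-hand side the same atoms form the chain C7, C5, C3, C8, and C8 is its unsubstituted methylene end. In both members C7-C8 breaks. C7-C5 rises to a double bond, C3-C8 rises to a double bond, and C5-C3 drops to a single bond. The one group that changes is the substituent on C7. In the benzyl member, a methylene carbon bonded to C7 bears a phenyl ring. In the 4-(dimethylamino)phenyl member, a ring carbon is bonded directly to C7, and a dimethylamino group stands on the para carbon of that ring. On both sides of both reactions the group stands on C7, itself an atom whose bonds change: a ring atom bonded to C8 on the left-hand side, the substituted end of the chain on the right-hand side.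

The reaction energies compared are electronic ones, from the single level B3LYP-D3(BJ)/def2-SVP; two reaction energies within 1.0 kcal/mol of each other are too close to call; otherwise the more negative one is named as the lower; reactants and products keep their gas-phase structures, and the solvent model is applied to these in a single-point calculation; one definition serves both members: right-hand side less left-hand side, taken between the reactant and the product, each at its lowest located minimum.

In the gas phase the reaction energy of the benzyl member is -12.9 kcal/mol and that of the 4-(dimethylamino)phenyl member -18.4 kcal/mol; the 4-(dimethylamino)phenyl member's reaction energy is the lower of the two, by 5.5 kcal/mol.

In a conductor-like polarizable continuum model of toluene the benzyl member shows a reaction energy of -13.4 kcal/mol, the 4-(dimethylamino)phenyl member one of -19.2 kcal/mol; the difference comes to 5.8 kcal/mol, and the lower value belongs to the 4-(dimethylamino)phenyl member.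

The 4-(dimethylamino)phenyl member's reaction energy less the benzyl member's equals the energy of an exchange on paper, in which the 4-(dimethylamino)phenyl member's reaction runs forwards and the benzyl member's backwards.

The shifts from the gas phase to the conductor-like model of toluene are -0.5 kcal/mol (the benzyl member) and -0.8 kcal/mol (the 4-(dimethylamino)phenyl member); the difference reads -5.5 kcal/mol in the gas phase and -5.8 kcal/mol in the conductor-like model of toluene and so changes by 0.3 kcal/mol.

For 177 pairs from 120 reactions of the class, one reaction energy shifts by 0.4 kcal/mol and a pair's difference by 0.2 kcal/mol (median sizes); in eight pairs out of ten the difference changes by 0.4 kcal/mol at most; of 114 pairs with a lower member in the gas phase, that member is still the lower in the conductor-like model of toluene in 108, the other one in none, and the call is too close in 6; that count includes this pair.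

If the pair is a new one of this class, no correction is applied: the difference in the gas phase is taken over in the conductor-like model of toluene, and eight times out of ten that misses by 0.4 kcal/mol or less; the lower member stays the lower in 108 of 114 pairs that can be ranked; single reaction energies are shifted at least twice as much, 0.4 kcal/mol against 0.2 kcal/mol in the median; whether the continuum model is right in itself, these counts do not say.

This pair's own difference changes by 0.3 kcal/mol between the two settings, within the rule's 0.4 kcal/mol; in the gas phase as in the conductor-like model of toluene, the lower reaction energy belongs to the 4-(dimethylamino)phenyl member.

How often such an estimate holds was counted on some computed cases of the class; for further cases it may hold less often.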